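Look at what sits around the reacting atoms in `CC[C:1](=[C:5]=[O:8])[C:6](C)=[O:7]` and `C[C:10]#[CH:4]`. C1 carries an ethyl group. It is double-bonded to the ketene carbon C5, and C5 in turn holds O8. C1 is also joined to the acyl carbon C6, which bears a methyl group and the oxygen O7. And the alkyne? Its triple bond links C10, which carries a methyl group, to C4, which carries a hydrogen. So one end of the alkyne is substituted and the other is not.

What must happen? Each product as drawn holds a six-membered ring. Its new bonds land at C5 and at O7, and either end of the alkyne can go to either site. There is your fork.

On the substituted carbon at acyl oxygen path you have `CC[C:1](=[C:5]=[O:8])[C:6](C)=[O:7].C[C:10]#[CH:4]>>CC[c:1]1[c:5](=[O:8])[cH:4][c:10](C)[o:7][c:6]1C`. Here O7-C10 forms and C5-C4 forms, which gives `CCc1c(C)oc(C)cc1=O`. On the substituted carbon at ketene carbon path you have `CC[C:1](=[C:5]=[O:8])[C:6](C)=[O:7].C[C:10]#[CH:4]>>CC[c:1]1[c:5](=[O:8])[c:10](C)[cH:4][o:7][c:6]1C`. Now O7-C4 forms and C5-C10 forms, which gives `CCc1c(C)occ(C)c1=O`. The two sites on the ketene side stay the same; only the two ends of the alkyne swap places.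

What might you forecast from the drawings alone? The forecaster reasoned that C5 would be the electrophilic end of the four-atom unit running from O7 through C6 and C1. The forecaster reasoned that O7 would be the electron-rich end. It reasoned that the methyl group would help C10 carry positive charge, so C4 should reach toward C5. The forecaster expected that O7 would then deliver its charge to C10. The other pairing would put the methyl-bearing carbon on C5 next to the ethyl-bearing C1. It would also ask C4 to carry a positive charge without help from the methyl group. The forecaster expected that the substituted carbon at acyl oxygen path would have the lower barrier, and it guessed a figure for the gap.

Barriers are counted from the separated molecules; unless something else is named they are given in electronic energy, in the gas phase, at ωB97M-V/def2-TZVP//B3LYP-D3(BJ)/def2-SVP. On the ordering of the two paths, the blind forecast that the substituted carbon at acyl oxygen path would have the lower barrier holds: the barrier in electronic energy above the separated molecules at ωB97M-V/def2-TZVP//B3LYP-D3(BJ)/def2-SVP in the gas phase on the substituted carbon at acyl oxygen path, 22.6 kcal/mol, is lower than that on the substituted carbon at ketene carbon path, 27.0 kcal/mol. The blind forecast of 3.0 kcal/mol for the gap by which the substituted carbon at acyl oxygen path would lie below the other, both barriers taken in electronic energy above the separated molecules at ωB97M-V/def2-TZVP//B3LYP-D3(BJ)/def2-SVP in the gas phase, came out 1.4 kcal/mol too small, which counts as a hit.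

Now walk each path to its transition state. By bond order is meant the Wiberg bond order in the IAO basis, at B3LYP-D3(BJ)/def2-SVP. Begin with the path that places the substituted carbon at the acyl oxygen. There, O7-C10 has made 11% of its change in bond order at the transition state of the substituted carbon at acyl oxygen path, and C5-C4 has made 35% of its change in bond order. Do those two bonds stand level? At the transition state of the substituted carbon at acyl oxygen path, O7-C10 is less advanced than C5-C4.

Turn to the substituted carbon at ketene carbon path. Here, O7-C4 has made 18% of its change in bond order at the transition state of the substituted carbon at ketene carbon path, and C5-C10 has made 32% of its change in bond order.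

Where does all this leave the fork? The barrier in electronic energy above the separated molecules at ωB97M-V/def2-TZVP//B3LYP-D3(BJ)/def2-SVP in the gas phase of the substituted carbon at acyl oxygen path lies 4.4 kcal/mol below that of the substituted carbon at ketene carbon path, and the substituted carbon at acyl oxygen path is favoured over the substituted carbon at ketene carbon path, of the paths computed.

What sets the two transition states apart? Take one question at a time. On their position along the path, the transition state is early in both paths. How far have the forming bonds come? You find that the mean share of their change in bond order that the two forming bonds have made at the transition state of the substituted carbon at ketene carbon path, 25%, and that at the transition state of the substituted carbon at acyl oxygen path, 23%, are about the same. And how evenly do they share the work? The calculation has it that the synchronicity at the transition state of the substituted carbon at acyl oxygen path, 0.46, is smaller than that at the transition state of the substituted carbon at ketene carbon path, 0.72.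

The products come next, and the reaction energy in electronic energy between the separate, relaxed molecules of the two sides at ωB97M-V/def2-TZVP//B3LYP-D3(BJ)/def2-SVP in the gas phase on the substituted carbon at ketene carbon path, -57.5 kcal/mol, is higher than that on the substituted carbon at acyl oxygen path, -59.6 kcal/mol. Last, put a second pair of barriers beside the pair you have seen: the barrier in electronic energy above the separated molecules at B3LYP-D3(BJ)/def2-SVP in the gas phase on the substituted carbon at ketene carbon path, 19.9 kcal/mol, is higher than that on the substituted carbon at acyl oxygen path, 16.0 kcal/mol.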